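Faced with `[CH3:9][OH:1].COC[C:3](c1ccccc1)=[O:4]>>[CH2:9]=[O:1].COC[C@@H:3](c1ccccc1)[OH:4]`, the forecaster thought that both hydrogens would move in one concerted event. The step drawn here, read from left to right, is an uncatalysed transfer of two hydrogens from an alcohol to a carbonyl group. Partner A is `[CH3:9][OH:1]`, which bears O1, H9, H1 and C9, and partner B is `COC[C:3](=[O:4])c1ccccc1`, which bears C3 and O4. Read off the drawing, C9 of partner A carries H9 and is joined to O1, and O1 carries H1. In partner B, C3 bears a phenyl ring and a methoxymethyl group and is doubly bonded to O4. In the drawn step, H9-C3 and H1-O4 form, H9-C9 and O1-H1 break, C9-O1 gains double-bond character and C3-O4 drops to a single bond. Both hydrogens leave partner A and both arrive on partner B, so the changing bonds of each partner lie at one carbon and one oxygen.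

The forecaster reasoned that the two transfers would share one transition state. It reasoned that nothing in the system would act as a catalyst. It thought that C9 would be a poor source of hydride with no stabilising substituent on it. It also thought that the new carbonyl group at C9 would be relatively high in energy. The phenyl ring was expected to stabilise the carbonyl group of partner B and to work against the reduction. The forecaster thought that the new carbinol centre would lose that conjugation. The forecaster expected considerable charge separation in the hydride-like shift and a demanding cyclic arrangement. The forecaster concluded that the free-energy barrier above the complex of the two partners would carry all of these costs. The forecaster assumed that the step would be uphill overall and that the hydride shift would be the hard part. It concluded that the transition state would be late. It pictured H9-C9 as well stretched and H1 as already close to O4.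

The geometry of the saddle point comes next, beginning at C9, the atom that gives up H9. The path starts with H9-C9 measuring 1.11 Å at the reactant end of the path and arrives at H9-C9 measuring 1.33 Å at the transition state. The forecast of 1.40 Å for H9-C9 proved 0.07 Å too long, which counts as a hit. C3 receives H9 with H9-C3 measuring 1.35 Å, on the way to H9-C3 measuring 1.11 Å at the product end of the path. The second hydrogen travels between the two oxygens. Its path starts with O1-H1 measuring 0.97 Å at the reactant end of the path and arrives at O1-H1 measuring 1.25 Å at the transition state. On the side of O4 the structure has H1-O4 measuring 1.14 Å. The forecast of 1.15 Å for H1-O4 proved 0.01 Å too long, which counts as a hit.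

Lengths alone leave open how far each bond has come. By bond order is meant the Wiberg bond order in the IAO basis, by charge the IAO charge, at B3LYP-D3(BJ)/def2-SVP. Around H9 stand an H9-C9 bond order of 0.47 at the transition state and an H9-C3 bond order of 0.44. Around H1 stand an O1-H1 bond order of 0.38 and an H1-O4 bond order of 0.49. Between carbon and oxygen stand a C9-O1 bond order of 1.36 and a C3-O4 bond order of 1.25. On the carbon side, H9-C9 has covered 50% of the way to its product bond order, and H9-C3 has covered 48% of the way to its product bond order. On the oxygen side, O1-H1 has covered 57% of the way to its product bond order, and H1-O4 has covered 58% of the way to its product bond order. Along the path the bonds change in one stage. Over the whole set, the four forming and breaking bonds have made 53% of their change in bond order on average at the transition state. The structure also has a synchronicity of 0.95 at the transition state. The blind forecast that the transition state would be late does not hold: this is a central transition state.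

Charge crosses between the two molecules in this structure: partner A has given up 0.20 e of charge at the transition state, and partner B has taken up 0.20 e of charge at the transition state. The path opens with C9 with a charge of -0.16 e at the reactant end of the path and comes to C9 with a charge of 0.01 e at the transition state. On partner B it opens with C3 with a charge of 0.38 e at the reactant end of the path and comes to C3 with a charge of 0.25 e at the transition state.

For the energetics, unless something else is named, an energy here is a free energy (low modes after Grimme, 1 M) at M06-2X/def2-TZVP on geometries from B3LYP-D3(BJ)/def2-SVP in the gas phase and a barrier is counted from the complex of the two partners. Reaching the saddle geometry has a price for each partner. The electronic distortion energy of partner B at B3LYP-D3(BJ)/def2-SVP in the gas phase, 16.3 kcal/mol, is smaller than that of partner A, 54.4 kcal/mol. The balance of the whole step is a reaction energy of 4.7 kcal/mol between the minima at the two ends of the path, in free energy (low modes after Grimme, 1 M) at M06-2X/def2-TZVP//B3LYP-D3(BJ)/def2-SVP in the gas phase. The remaining question is how high the saddle point stands. Keeping the structures of the saddle point and of the minima on both sides as B3LYP-D3(BJ)/def2-SVP gave them, the barrier in free energy (low modes after Grimme, 1 M) above the complex of the two partners in the gas phase is 30.1 kcal/mol at B3LYP-D3(BJ)/def2-SVP, 35.5 kcal/mol at B3LYP/6-31G(d), 27.1 kcal/mol at PBE0-D3(BJ)/def2-SVP, 34.5 kcal/mol at ωB97M-V/def2-TZVP and 32.9 kcal/mol at M06-2X/def2-TZVP. The blind forecast of 48.0 kcal/mol for the barrier in free energy (low modes after Grimme, 1 M) above the complex of the two partners at M06-2X/def2-TZVP//B3LYP-D3(BJ)/def2-SVP in the gas phase proved 15.1 kcal/mol too high.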